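`CCOC(=O)[CH2:7][C@@H:2](CC)[O:4][C:6](SC)=[S:1]`

H7-S1 forms, H7-C7 breaks and C2-O4 breaks in the reaction `CCOC(=O)[CH2:7][C@@H:2](CC)[O:4][C:6](SC)=[S:1]>>CCOC(=O)/[CH:7]=[CH:2]\CC.CS[C:6](=[O:4])[SH:1]`. As drawn, from left to right, this step is a Chugaev elimination. The single reactant is an ethyl ester whose carbonyl carbon is bonded to C7, a methylene carbon that carries H7. C7 is bonded to the stereocentre C2, which bears a hydrogen, an ethyl group and O4. O4 links C2 to C6, a thiocarbonyl carbon that bears the doubly bonded sulfur S1 and a methylsulfanyl group. Two molecules stand on the product side. One is an unsaturated ethyl ester with a five-carbon acid chain: C7-C2 rises to a double bond, the ester group on C7 and the ethyl group on C2 are drawn cis across it, and C2 is a stereocentre no longer. The other is a dithiocarbonic acid monoester. In this molecule, O4-C6 rises to a double bond, C6-S1 drops to a single bond, and H7, which passes from C7, stands on S1 as a thiol hydrogen. At the transition state the reacting atoms form a ring of six atoms, with the ethyl ester's carbonyl group s-cis to the forming C7-C2 double bond. Both levels are run on one set of geometries, from B3LYP-D3(BJ)/def2-SVP; each reaction energy is taken between the separate, relaxed molecules of the two sides; the energies are electronic, in the gas phase. This step's reaction energy reads 15.6 kcal/mol at M06-2X/def2-TZVP and 15.3 kcal/mol at ωB97M-V/def2-TZVP; that is a shift of -0.3 kcal/mol. In this class, with 148 steps counted, the median shift is -0.8 kcal/mol, with eight of ten between -1.5 kcal/mol and -0.3 kcal/mol; among those counted, this step lies at the upper end of that span. With a further step of this class in hand, take 0.8 kcal/mol off its reaction energy at M06-2X/def2-TZVP to estimate the one at ωB97M-V/def2-TZVP; 0.7 kcal/mol is the margin (how far that span reaches from its median); that margin is on the change of level alone. Applied to this step, the rule turns 15.6 kcal/mol into 14.8 kcal/mol (less 0.8 kcal/mol); the calculation at ωB97M-V/def2-TZVP has 15.3 kcal/mol; the two values lie 0.5 kcal/mol apart, inside the margin.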